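`Br[C:6]([CH:7]=[CH2:8])=[CH2:5].CC(C)(C)[C:9](c1ccccc1)=[S:1]`

The bonds to be made are C8-C9 and C5-S1, and the step that has to make them is drawn as `Br[C:6]([CH:7]=[CH2:8])=[CH2:5].CC(C)(C)[C:9](c1ccccc1)=[S:1]>>CC(C)(C)[C@@:9]1(c2ccccc2)[CH2:8][CH:7]=[C:6](Br)[CH2:5][S:1]1`. What else has to change? C9-S1 drops to a single bond. C8-C7 drops to a single bond, C6-C5 drops to a single bond, and C7-C6 rises to a double bond. C5 and C8 are the two methylene ends of the diene, C6 carries the bromine, and C9 carries the phenyl and tert-butyl groups. The drawn product holds a ring of six atoms: S1, C5, C6, C7, C8 and C9.

The step drawn here, read from left to right, is a hetero-Diels-Alder reaction of a diene with a thiocarbonyl compound.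

At the saddle point the reacting atoms form a ring of six atoms, and its shape is endo, with phenyl as the reference group. The saddle point and the minima on both sides were optimised at B3LYP-D3(BJ)/def2-SVP, and every other level is a single point on those geometries. A sceptic has three things to ask. How high is the barrier? How far does that number differ from level to level? What reaction energy stands beside it?

The level is B3LYP-D3(BJ)/def2-SVP in the gas phase, the energies are given in electronic energy and a barrier is counted from the separated molecules, unless something else is named.

What does the move to M06-2X/6-31G(d) do to the barrier? The computed answer is that from B3LYP-D3(BJ)/def2-SVP to M06-2X/6-31G(d)//B3LYP-D3(BJ)/def2-SVP the barrier, counted from the separated molecules, rises by 3.7 kcal/mol; both barriers are in electronic energy in the gas phase. The same question goes to M06-2X/def2-TZVP. On those geometries, from B3LYP-D3(BJ)/def2-SVP to M06-2X/def2-TZVP//B3LYP-D3(BJ)/def2-SVP the barrier, counted from the separated molecules, rises by 6.3 kcal/mol; both barriers are in electronic energy in the gas phase. What of PBE0-D3(BJ)/def2-SVP? Here the calculation finds that from B3LYP-D3(BJ)/def2-SVP to PBE0-D3(BJ)/def2-SVP//B3LYP-D3(BJ)/def2-SVP the barrier, counted from the separated molecules, falls by 1.3 kcal/mol; both barriers are in electronic energy in the gas phase. And PBE0-D3(BJ)/def2-TZVP? On the same geometries, from B3LYP-D3(BJ)/def2-SVP to PBE0-D3(BJ)/def2-TZVP//B3LYP-D3(BJ)/def2-SVP the barrier, counted from the separated molecules, rises by 1.4 kcal/mol; both barriers are in electronic energy in the gas phase.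

Those are shifts, and the reader still has to know the barriers themselves. In the calculation, with the saddle point and the minima on both sides kept as optimised at B3LYP-D3(BJ)/def2-SVP, the barrier in electronic energy above the separated molecules in the gas phase comes to 9.5 kcal/mol at B3LYP-D3(BJ)/def2-SVP, 13.2 kcal/mol at M06-2X/6-31G(d), 15.8 kcal/mol at M06-2X/def2-TZVP, 8.2 kcal/mol at PBE0-D3(BJ)/def2-SVP and 10.9 kcal/mol at PBE0-D3(BJ)/def2-TZVP.

Now the two ends of the step. Beginning again with the geometry's own level, the computed value is a reaction energy of -33.0 kcal/mol in electronic energy between the separate, relaxed molecules of the two sides at B3LYP-D3(BJ)/def2-SVP in the gas phase. The next level brings a reaction energy of -37.1 kcal/mol in electronic energy between the separate, relaxed molecules of the two sides at M06-2X/6-31G(d)//B3LYP-D3(BJ)/def2-SVP in the gas phase. Then comes a reaction energy of -33.0 kcal/mol in electronic energy between the separate, relaxed molecules of the two sides at M06-2X/def2-TZVP//B3LYP-D3(BJ)/def2-SVP in the gas phase. After it stands a reaction energy of -42.4 kcal/mol in electronic energy between the separate, relaxed molecules of the two sides at PBE0-D3(BJ)/def2-SVP//B3LYP-D3(BJ)/def2-SVP in the gas phase. The remaining level gives a reaction energy of -37.8 kcal/mol in electronic energy between the separate, relaxed molecules of the two sides at PBE0-D3(BJ)/def2-TZVP//B3LYP-D3(BJ)/def2-SVP in the gas phase.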